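`[CH:1]#[N+:2][NH-:7].C[C:9](C)=[N:6]CC#N`

The ring in which the bonds change has five atoms at the saddle point, C1, N2, N7, C9 and N6, in the reaction `[CH:1]#[N+:2][NH-:7].C[C:9](C)=[N:6]CC#N>>C[C:9]1(C)[NH:7][N:2]=[CH:1][N:6]1CC#N`. As drawn, from left to right, this step is a 1,3-dipolar cycloaddition of a nitrile imine to an imine. In the first reactant, C1 carries one hydrogen and a triple bond to N2, which bears a positive formal charge, and N7, with one hydrogen, bears the negative formal charge. In the imine, C9 carries two methyl groups and a double bond to N6, and N6 carries a methylene group with the cyano group on it. Two bonds form in this step: C1-N6 and N7-C9. N6-C9 drops to a single bond. C1-N2 is drawn triple on the left and double on the right. The saddle point and the minima on both sides were optimised at B3LYP-D3(BJ)/def2-SVP, and each other level is a single point on those geometries. How high is the barrier to closing this ring at each level, how much energy separates the two sides, and how far does each barrier shift from the geometry's own level?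

Unless something else is named, an energy here is an electronic energy at B3LYP-D3(BJ)/def2-SVP in the gas phase, and a barrier is counted from the separated molecules. For the step as drawn, the calculation gives a barrier in electronic energy above the separated molecules at B3LYP-D3(BJ)/def2-SVP in the gas phase that comes to 3.0 kcal/mol. A single point on the geometries of the step yields a barrier in electronic energy above the separated molecules at B3LYP-D3(BJ)/6-31G(d)//B3LYP-D3(BJ)/def2-SVP in the gas phase that comes to 3.0 kcal/mol. The remaining level assigns this saddle point a barrier in electronic energy above the separated molecules at ωB97M-V/def2-TZVP//B3LYP-D3(BJ)/def2-SVP in the gas phase that comes to 6.7 kcal/mol.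

Now the reaction energies, from the separate reactants to the product. The step has a reaction energy in electronic energy between the separate, relaxed molecules of the two sides at B3LYP-D3(BJ)/def2-SVP in the gas phase that comes to -58.6 kcal/mol. The next single point assigns it a reaction energy in electronic energy between the separate, relaxed molecules of the two sides at B3LYP-D3(BJ)/6-31G(d)//B3LYP-D3(BJ)/def2-SVP in the gas phase that comes to -57.7 kcal/mol. The last one brings a reaction energy in electronic energy between the separate, relaxed molecules of the two sides at ωB97M-V/def2-TZVP//B3LYP-D3(BJ)/def2-SVP in the gas phase that comes to -61.6 kcal/mol.

The barrier comes back once more, now set against the geometry's own level, with the levels in the order used above. Going from B3LYP-D3(BJ)/def2-SVP to B3LYP-D3(BJ)/6-31G(d)//B3LYP-D3(BJ)/def2-SVP, in electronic energy in the gas phase, moves the barrier, counted from the separated molecules, by 0.0 kcal/mol, which counts as about the same. Going from B3LYP-D3(BJ)/def2-SVP to ωB97M-V/def2-TZVP//B3LYP-D3(BJ)/def2-SVP, in electronic energy in the gas phase, raises the barrier, counted from the separated molecules, by 3.7 kcal/mol.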